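In the thiosulfinate `CC(C)[S@:2](=[O:4])[S:1][CH2:6]c1cc(F)cc(F)c1`, the sulfur S2 bears an isopropyl group and the oxygen O4, drawn with a double bond, and a single bond joins it to the other sulfur, S1. S1 is bonded to the benzylic methylene carbon C6, which carries the hydrogen H6, one further hydrogen and a phenyl ring with a fluorine atom at each of its two meta positions. S2 is a stereocentre as drawn. Read along the bonds, O4 lies three bonds from C6, through S2 and S1, and H6 sits on that same carbon. The step as drawn is `CC(C)[S@:2](=[O:4])[S:1][CH2:6]c1cc(F)cc(F)c1>>CC(C)[S:2][OH:4].Fc1cc(F)cc([CH:6]=[S:1])c1`. The step drawn here, read from left to right, is a syn elimination of a thiosulfinate over five centres, giving a thiocarbonyl compound and a sulfenic acid. One molecule is the reactant and two are the products. The H6-C6 bond breaks, and the S1-S2 bond breaks as well, which divides the skeleton into a fragment with S2 and O4 and a fragment with S1 and C6. At the saddle point, the reacting atoms H6, C6, S1, S2 and O4 form a ring of five atoms. In the sulfenic acid `CC(C)[S:2][OH:4]`, the H6-O4 bond is new and S2-O4 drops to a single bond; S2 now bears only the isopropyl group and O4, and it is no stereocentre. In the thiocarbonyl compound `Fc1cc(F)cc([CH:6]=[S:1])c1`, C6-S1 rises to a double bond; C6 now bears one hydrogen and the fluorinated ring, and S1 is a terminal atom. In the steps of this class one molecule passes through the saddle point; either barrier is a height above the reactant at its lowest located minimum; energies, harmonic frequencies and geometries are from B3LYP-D3(BJ)/def2-SVP, the gas ideal, 1 atm, 298.15 K. A free energy of activation holds more than the electronic barrier: the changes in zero-point energy and thermal enthalpy, and the entropy change times minus the temperature. This step shows 15.1 kcal/mol as electronic barrier and 12.1 kcal/mol in free energy, hence a correction of -3.0 kcal/mol. A median correction of -3.2 kcal/mol comes from 96 counted steps of the class; the range -4.1 kcal/mol to -2.8 kcal/mol covers four of five; the step told here lies inside that range. On a further step of the class take 3.2 kcal/mol off the electronic barrier and keep a margin of 0.9 kcal/mol: that held in at least four of five counted steps. For this step the median correction gives 11.9 kcal/mol, the computed barrier 12.1 kcal/mol: a gap of 0.2 kcal/mol, inside the margin. The def2-SVP basis is too small for the bonds of oxidised sulfur. B3LYP-D3(BJ)/def2-SVP puts this step's electronic barrier too low: on the same geometries ωB97M-V/def2-TZVP gives 25.6 kcal/mol.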